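`[F:6][C:9][F:1].CC(C)(C)[C:7]#[C:4]c1ccccc1`

Which bonds have to be made between C9, C7 and C4 can be read from the drawing: `[F:6][C:9][F:1].CC(C)(C)[C:7]#[C:4]c1ccccc1>>CC(C)(C)[C:7]1=[C:4](c2ccccc2)[C@@:9]1([F:6])[F:1]`. The step drawn here, read from left to right, is an addition of a singlet carbene to an alkyne (a cyclopropene forms).

Two bonds have to form, C9-C7 and C9-C4, and both start from the same atom, C9. As drawn, no bond breaks: every atom of the two molecules is still there in the product. One partner is difluorocarbene, drawn as a single carbon, C9, with two fluorines on it, F6 and F1. C9 has just these two bonds in the drawing and carries no hydrogen. The other partner is an internal alkyne. Its triple bond joins C7 and C4, and neither of these carbons carries a hydrogen. C7 bears a tert-butyl group: its neighbour outside the alkyne is a carbon with three methyl groups on it. C4 bears a phenyl ring, a six-membered carbon ring joined to C4 through one of its ring carbons. The two ends of the alkyne differ, with an alkyl group on C7 and an aryl ring on C4, and C9 has to bond to each of them. In the product, C7, C4 and C9 make up a three-membered ring, closed by the new bonds C9-C7 and C9-C4. C7-C4 is a double bond in that ring, where the alkyne had a triple bond. C9 now bears four bonds: to C7, to C4, and to its two fluorines.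

The geometries come from B3LYP-D3(BJ)/def2-SVP; the barriers, electronic energies in the gas phase, count from the complex of the two partners. From the separated molecules this step's barrier at B3LYP-D3(BJ)/def2-SVP reads -2.0 kcal/mol: the minus sign means that the saddle point lies below them; they first bind to a complex 6.4 kcal/mol below them, and from that complex the barriers here are counted. Keep basis-set superposition in mind: with a double-zeta basis, partners that sit close use each other's basis functions, so the complex and the saddle point both come out a few kcal/mol too low relative to the separated molecules. Between B3LYP-D3(BJ)/def2-SVP and B3LYP-D3(BJ)/def2-TZVP this step's barrier moves by -0.5 kcal/mol: from 4.4 kcal/mol to 3.9 kcal/mol. Of its class 111 steps are computed alike: for them that move has a median of +0.6 kcal/mol, and eight of ten lie between 0.0 kcal/mol and +1.1 kcal/mol: this step lies under the lower end of that span. For a next step of this class computed alike: add the class's median to the barrier at B3LYP-D3(BJ)/def2-SVP and allow for 0.6 kcal/mol: in eight of ten or more of these steps the sum lay that near the barrier at B3LYP-D3(BJ)/def2-TZVP. This step's own sum, 5.0 kcal/mol, misses its barrier at B3LYP-D3(BJ)/def2-TZVP by 1.1 kcal/mol: more than the allowance; with nothing added the two barriers lie 0.5 kcal/mol apart; this step is one of the 111 steps counted.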